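Start at the reactant end of the path, with the two molecules as drawn. Write the step down with the reacting atoms labelled: `FC(F)[C:6]#[N+:1][S-:7].CC[C:3](C=O)=[CH2:2]>>CC[C@@:3]1(C=O)[S:7][N:1]=[C:6](C(F)F)[CH2:2]1`.

As drawn, from left to right, this step is a 1,3-dipolar cycloaddition of a nitrile sulfide to an alkene.

Read the left-hand molecule atom by atom. C6 carries the difluoromethyl group and is triply bonded to N1. N1 bears a formal positive charge, and S7, bonded to N1, bears a formal negative charge. Now the right-hand molecule. C2 is a methylene end, double-bonded to C3, and C3 carries an ethyl group and a formyl group.

What has to change? You can count that from the drawing. Two bonds form: C6-C2 and S7-C3. C2-C3 drops to a single bond. C6-N1 is drawn as a triple bond on the left and as a double bond on the right, and the formal charges on N1 and S7 are gone from the right-hand structure. Walk around the new connections: C3 is joined to S7, S7 to N1, N1 to C6, C6 to C2, and C2 to C3. The molecule on the right holds a five-membered ring. Both the ethyl and the formyl group stay on one ring carbon, C3, and the difluoromethyl group stays on C6.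

Three things are open, and I want you to keep them in mind. How high is the transition state? Where on the path does it lie? And do the two new bonds change together, or one after the other?

To follow that, watch two pairs of atoms: C6 with C2, and S7 with C3. Each pair has no bond between its atoms in the left-hand drawing and a single bond in the right-hand one.

You need two conventions for what comes next: barriers are counted from the complex of the two partners; unless something else is named they are given in electronic energy, in the gas phase, at B3LYP-D3(BJ)/def2-SVP. Likewise, charges are IAO charges and bond orders are Wiberg bond orders in the IAO basis.

Now go onto the path and look at those two pairs. 2% into the stretch of the path in which the bonds change, the electronic energy at B3LYP-D3(BJ)/def2-SVP in the gas phase stands at 6.5 kcal/mol above the complex of the two partners; C6-C2 is 2.63 Å long (bond order 0.07), S7-C3 is 3.20 Å long (0.04).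

Next, the top of the climb. How high is it? The calculation gives a barrier in electronic energy above the complex of the two partners at B3LYP-D3(BJ)/def2-SVP in the gas phase that comes to 8.5 kcal/mol. Beside it stands a barrier in electronic energy above the complex of the two partners at ωB97M-V/def2-TZVP//B3LYP-D3(BJ)/def2-SVP in the gas phase that comes to 11.4 kcal/mol.

And where does that top lie? The transition state lies at 24% of the stretch of the path in which the bonds change. Judged by how far the bond changes have come, the transition state is early. How many stages does the path have? The path runs in one stage.

Now the question of sequence. Do the two new bonds move as a pair? Along the path C6-C2 changes before S7-C3. Where does each of them do its changing? Take them one at a time: C6-C2 reaches half of its change at 37% of the stretch of the path in which the bonds change, and S7-C3 reaches half of its change at 55% of that stretch.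

Now move on past the top of the climb and look at the same two pairs of atoms once more, with the bond order between them. 75% into the stretch of the path in which the bonds change, the electronic energy at B3LYP-D3(BJ)/def2-SVP in the gas phase stands at 19.3 kcal/mol below the complex of the two partners; C6-C2 is 1.55 Å long (bond order 0.94), S7-C3 is 2.45 Å long (0.62). At 75% of that stretch the path is not yet at its end: the energy there lies 20.1 kcal/mol above the minimum at the product end of the path. The step as a whole carries a reaction energy of -39.4 kcal/mol in electronic energy between the minima at the two ends of the path at B3LYP-D3(BJ)/def2-SVP in the gas phase. B3LYP-D3(BJ)/def2-SVP puts this step's reaction energy too high: on the same geometries ωB97M-V/def2-TZVP gives -50.4 kcal/mol.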